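`O=[N+]([O-])c1cccc([C:3]#[N+:2][O-:8])c1.CC/[CH:1]=[CH:7]/C=O`

Five atoms make up the ring in which the bonds change: C1 and C7 of the alkene, and C3, N2 and O8 of the nitrile oxide. The nitrile oxide is `O=[N+]([O-])c1cccc([C:3]#[N+:2][O-:8])c1`. In it C3 is attached to a benzene ring that carries a nitro group in the meta position, C3 is drawn with a triple bond to N2, N2 holds a formal positive charge, and O8 at the end of the chain holds a formal negative charge. The alkene is `CC/[CH:1]=[CH:7]/C=O`. Its C1 bears an ethyl group and its C7 bears the aldehyde group, and the two substituents stand trans across the double bond. The product `CC[C@H:1]1[C:3](c2cccc([N+](=O)[O-])c2)=[N:2][O:8][C@@H:7]1C=O` holds all five atoms in a single five-membered ring.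

Comparing the drawings gives the list of changes. Two bonds form: C3-C1 is a new bond between two carbon atoms, and O8-C7 is a new bond between oxygen and carbon. The bond C3-N2 drops to a double bond. The bond C1-C7 drops to a single bond. Both C1 and C7 become stereocentres in the product, with the ethyl group on one and the aldehyde group on the other. The ring at the transition state has five atoms, and the aldehyde carbonyl group is turned s-cis to the reacting C1-C7 double bond.

The drawings leave several things open. Do the two new bonds close in one stage or in two? Which of them changes sooner? Where on the path does the transition state lie, and how high is it?

Two conventions are needed to follow the path. For the bonds, by bond order is meant the Wiberg bond order in the IAO basis, by charge the IAO charge. For the energies, what follows is electronic energy at B3LYP-D3(BJ)/def2-SVP in the gas phase wherever nothing else is named, with each barrier counted from the complex of the two partners.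

The place to start is the reactant end, where the thing to look at is the distance between each pair of atoms that will be joined. In the calculation, 1% into the stretch of the path in which the bonds change, the electronic energy at B3LYP-D3(BJ)/def2-SVP in the gas phase stands at 10.9 kcal/mol above the complex of the two partners; C3-C1 is 2.55 Å long (bond order 0.06), O8-C7 is 2.68 Å long (0.04).

The next thing to look at is the top of the profile. On its position, the transition state lies at 33% of the stretch of the path in which the bonds change. Its height comes out as a barrier of 16.5 kcal/mol in electronic energy above the complex of the two partners at B3LYP-D3(BJ)/def2-SVP in the gas phase. A single-point energy on the same geometry yields a barrier of 17.5 kcal/mol in electronic energy above the complex of the two partners at ωB97M-V/def2-TZVP//B3LYP-D3(BJ)/def2-SVP in the gas phase.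

Beyond the top, attention goes to the sequence of the two closures. As for the number of stages, along the path the bonds change in one stage. As for the sequence, along the path C3-C1 changes before O8-C7.

What remains is the product end, where the same two distances and bond orders are to be read once again, along with the energy. There, 99% into the stretch of the path in which the bonds change, the electronic energy at B3LYP-D3(BJ)/def2-SVP in the gas phase stands at 22.5 kcal/mol below the complex of the two partners; C3-C1 is 1.55 Å long (bond order 0.96), O8-C7 is 1.59 Å long (0.83).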